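Two ethyl groups on one ring carbon, a carbonyl oxygen on another: find those first in the step as drawn, `CC[C:5]1(CC)[CH2:9][C:7](=O)[CH2:3]1>>CC[C:5](CC)=[CH2:3].O=[C:7]=[CH2:9]`. As drawn, from left to right, this step is a [2+2] cycloreversion of a cyclobutanone to a ketene and an alkene. What stands on the left? One molecule, whose ring has four carbons. Which atoms are they? C5 bears the ethyl groups, C7 bears the oxygen, and the methylene carbons C3 and C9 each link C5 to C7. What stands on the right? Two molecules: the alkene `[CH2:3]=[C:5](CC)CC`, built from C3 and C5 with the ethyl groups on C5, and the ketene `[CH2:9]=[C:7]=O`, built from C9, C7 and the oxygen. Which bonds are gone, you ask? C9-C5 breaks and C3-C7 breaks. Which are new? You find no bond between atoms that were apart on the left. C5-C3 rises to a double bond, and C9-C7 rises to a double bond. Electronic energies in the gas phase are used throughout; reaction energies are differences between the separate, relaxed molecules of the two sides; both levels are run on one set of geometries, from B3LYP-D3(BJ)/def2-SVP. At M06-2X/def2-TZVP this step's reaction energy is 24.2 kcal/mol; at ωB97M-V/def2-TZVP it is 26.6 kcal/mol: a shift of +2.4 kcal/mol. For this class (53 counted steps), the median shift is +2.3 kcal/mol and eight of ten fall between +2.0 kcal/mol and +2.7 kcal/mol; this step, one of those counted, lies inside that span. On a further step of the class, its reaction energy at M06-2X/def2-TZVP plus 2.3 kcal/mol stands for the one at ωB97M-V/def2-TZVP, usually to within 0.4 kcal/mol, as far as that span reaches from the median; it is the shift's spread that the margin measures: how near either level comes to the true value is another matter. On this step: 24.2 kcal/mol plus 2.3 kcal/mol gives 26.5 kcal/mol; the value computed at ωB97M-V/def2-TZVP is 26.6 kcal/mol, a gap of 0.1 kcal/mol, inside the margin.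

How often such an estimate holds was counted on some computed cases of the class; for further cases it may hold less often.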